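What do the reacting bonds look like at the transition state of `C1C[N:4](CCC(=O)Nc2ccc(Cl)cc2)C[C@@H](C)C1.C[CH2:3][Br:9]>>C[C@H]1CCC[N@@+:4](CCC(=O)Nc2ccc(Cl)cc2)([CH2:3]C)C1.[Br-:9]`, and how high is its barrier?

N4 is a ring nitrogen with three carbon substituents: two ring carbons and a chain of two methylene groups that runs to an amide carbonyl. The amide nitrogen carries a para-chlorophenyl group. A methyl group stands on a ring carbon that is not bonded to N4. C3 is a methylene carbon that bears Br9 and a methyl group. N4-C3 forms and C3-Br9 breaks. On the product side N4 bears a positive formal charge and four carbon substituents, and Br9 is a bromide anion. The drawing shows a halide displacement at carbon by a tertiary amine.

The forecaster reasoned that two neutral molecules give an ion pair, so the transition state should carry strong charge separation. It expected that charge separation to raise the barrier. It thought the methyl group on C3 would add to the barrier. The forecaster argued that attraction between the large substrate and the bromoethane should lower the transition state. The amide hydrogen might reach toward the departing bromide, and that contact should lower the barrier too. The forecaster pictured a late transition state with the carbon-bromine bond well stretched and the nitrogen-carbon bond fairly advanced. It expected the nitrogen-carbon bond to be somewhat long because bromide leaves well.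

Now the geometry. In the reactant, the bromoethane has a C3-Br9 distance of 1.96 Å at the path's reactant end. The saddle point shows lengths of 2.08 Å for N4-C3 and 2.47 Å for C3-Br9 at the saddle. The forecast of 2.08 Å for N4-C3 is exactly the calculated value. For the breaking bond, the forecast of 2.48 Å for C3-Br9 is 0.01 Å longer than the calculated value.

A second measure of the saddle point comes from the bonding. GFN2-xTB supplied the Wiberg bond orders and the charges. The calculation assigns an N4-C3 bond order of 0.30 at the transition state and a C3-Br9 bond order of 0.58. In the product the new bond appears with N4-C3 measuring 1.52 Å at the product end of the path.

What remains is the height of the barrier. Behind both geometries and energies stands OrbMol v2, which is a neural network potential. Barriers count from the separate molecules, in gas-phase electronic energy, unless noted. The step as drawn comes out with a barrier of 19.1 kcal/mol. The blind guess of 16.0 kcal/mol for the barrier lies 3.1 kcal/mol under the calculated value. The path started from a single starting conformer. The potential approximates ωB97M-V with def2-TZVPD.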